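`C[C:4]([N+](=O)[O-])=[CH2:9].Fc1cc(F)cc([C:7](=[O:6])[O:8][OH:1])c1>>C[C@:4]1([N+](=O)[O-])[CH2:9][O:1]1.Fc1cc(F)cc([C:7]([OH:6])=[O:8])c1`

`C[C:4](C)=[CH2:9].Fc1cc(F)cc([C:7](=[O:6])[O:8][OH:1])c1>>C[C:4]1(C)[CH2:9][O:1]1.Fc1cc(F)cc([C:7]([OH:6])=[O:8])c1`

The two reactions drawn here belong to one class: read from left to right, each is an epoxidation of an alkene by a peracid (the Prilezhaev reaction).

The single change between the two structures is one group on C4: the nitro member has a nitro group there, the methyl member a methyl group. In each alkene, C4 is joined by a double bond to the methylene carbon C9 and also bears a further methyl group, common to both members. The changed group thus stands directly on C4, an atom that forms a new bond to oxygen in the reaction. The peracid is the same molecule in both members: a benzene ring with two fluorine atoms, each meta to the ring carbon that bears C7. C7 carries the doubly bonded O6 and the peroxy chain O8-O1-H1. O1 is the oxygen transferred to the alkene: the bonds C9-O1 and C4-O1 form, and O1-O8 breaks. O1-H1 also breaks, and H1 ends up on O6 through the new bond H1-O6. C9-C4 drops to a single bond, C7-O6 drops to a single bond, and O8-C7 rises to a double bond. The products of each reaction are an epoxide and a difluorobenzoic acid. The epoxide contains a three-membered ring of two carbons and one oxygen. Its ring atoms are C4, C9 and O1, and the nitro or methyl group remains on C4. In the acid, O6 bears the former H1 and O8 is the carbonyl oxygen.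

The zero of both barriers is the separated molecules; at 1.0 kcal/mol or less a gap counts as too close to call; the energies at both levels rest on the geometries optimised at B3LYP-D3(BJ)/def2-SVP; the kind of energy and the medium stay the same throughout: electronic energy, in the gas phase.

The barriers at B3LYP-D3(BJ)/def2-SVP are 15.6 kcal/mol for the nitro member and 8.6 kcal/mol for the methyl member; between the two lies a gap of 7.0 kcal/mol, the methyl member being the lower.

At ωB97M-V/def2-TZVP the calculation gives 28.3 kcal/mol for the nitro member and 18.8 kcal/mol for the methyl member; between the two lies a gap of 9.5 kcal/mol, the methyl member being the lower.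

Going from B3LYP-D3(BJ)/def2-SVP to ωB97M-V/def2-TZVP, the barrier of the nitro member moves by +12.7 kcal/mol, that of the methyl member by +10.2 kcal/mol; the gap between the two, counted as the methyl member's barrier less the nitro member's, changes from -7.0 kcal/mol to -9.5 kcal/mol, by 2.5 kcal/mol.

For the 474 pairs counted in this class, which 397 reactions make up, a gap moves by 0.7 kcal/mol in the median where a barrier moves by 11.5 kcal/mol (sizes alone), and by 1.3 kcal/mol or less in eight pairs of ten; the order that is called at B3LYP-D3(BJ)/def2-SVP, in 354 pairs, stands at ωB97M-V/def2-TZVP in 334, is turned round in 2 and is too close to call in 18; this pair is one of those counted.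

If a further pair of this class is in question, carry the gap over from B3LYP-D3(BJ)/def2-SVP to ωB97M-V/def2-TZVP unchanged and allow 1.3 kcal/mol, which covers eight cases of ten; a single barrier is another matter: its median move, 11.5 kcal/mol, is at least twice the gap's, 0.7 kcal/mol; what is counted is what the change of level does to a pair's gap, not the error of either level.

This pair's own move of the gap, 2.5 kcal/mol, lies beyond the 1.3 kcal/mol that covers eight cases of ten; the methyl member has the lower barrier at B3LYP-D3(BJ)/def2-SVP and at ωB97M-V/def2-TZVP alike: the order holds.

How often such an estimate holds was counted on some computed cases of the class; for further cases it may hold less often.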